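The bonds to be made and broken are read off `C[Se:4]c1ccc(F)cc1.C1CC1[C:5](=[O:3])[O:6][OH:8]>>C[Se@:4](c1ccc(F)cc1)=[O:8].C1CC1[C:5]([OH:3])=[O:6]`: Se4-O8 forms, H8-O3 forms, O8-H8 breaks and O8-O6 breaks. As drawn, from left to right, this step is an oxidation of a selenide to the selenoxide by a peracid.

What reacts on the left? The selenide `C[Se:4]c1ccc(F)cc1` has Se4 bonded to a methyl carbon and to a fluorophenyl ring. That ring has six carbons, and its fluorine stands para to selenium. The peracid `[O:3]=[C:5]([O:6][OH:8])C1CC1` has a chain of atoms running from C5 through O6 and O8 to H8, and O3 is double-bonded to C5. A cyclopropyl group is attached at C5. The cyclopropane ring of that group has three carbons.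

What stands on the right? The selenoxide `C[Se@@:4](=[O:8])c1ccc(F)cc1` has three neighbours at Se4: the methyl carbon, the fluorophenyl ring and O8. Its selenium-oxygen link is drawn as a double bond with no formal charge on either atom, and the drawing marks a configuration at Se4. The carboxylic acid `[O:6]=[C:5]([OH:3])C1CC1` has the former H8 on O3 and carries a double bond from C5 to O6.

Where do the atoms of the peroxy link end up? On the left, O8 holds O6 and H8; on the right, it holds Se4 alone. The oxygen atom O8 passes to Se4, and the hydrogen atom H8 passes to O3, the carbonyl oxygen of the peracid.

What happens at C5? C5-O3 drops to a single bond. O6-C5 rises to a double bond, and O6 becomes the carbonyl oxygen of the acid.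

The two levels differ in how the energy is computed, not in the structures: the geometries are those of B3LYP-D3(BJ)/def2-SVP; each reaction energy is taken between the separate, relaxed molecules of the two sides; electronic energies in the gas phase are used throughout.

The reaction energy of this step is -24.0 kcal/mol at B3LYP/def2-SVP, -25.0 kcal/mol at B3LYP-D3(BJ)/def2-SVP: a shift of -1.0 kcal/mol.

Within the class, over 47 counted steps, the shift has its median at -1.1 kcal/mol; -1.8 kcal/mol to -0.9 kcal/mol holds eight of ten; this step is not among those counted; it lies inside that span.

Given a further step of the class, its reaction energy at B3LYP/def2-SVP less 1.1 kcal/mol stands for the one at B3LYP-D3(BJ)/def2-SVP, with a margin of 0.7 kcal/mol, as far as that span reaches from the median; what the margin covers is the shift's spread among the counted steps, not the error of either level; the margin, 0.7 kcal/mol, is more than half of the median's 1.1 kcal/mol: the rule tells which way the reaction energy shifts rather than by how much.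

Worked on this step, -24.0 kcal/mol less 1.1 kcal/mol makes -25.1 kcal/mol; the calculation at B3LYP-D3(BJ)/def2-SVP has -25.0 kcal/mol, a gap of 0.1 kcal/mol, inside the margin; taken over unchanged, the value at B3LYP/def2-SVP would lie 1.0 kcal/mol from the one at B3LYP-D3(BJ)/def2-SVP.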